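Notes to self on the loss of dinitrogen from the diazoketone, starting at the reactant end, where every bond still stands as drawn. The reactant is `CC[CH2:7][C:9](=O)[CH:8]=[N+:3]=[N-:1]`. A propyl chain ends in the methylene carbon C7, which is bonded to the carbonyl carbon C9. C9 carries the oxygen and is bonded to C8, the carbon with one hydrogen, and C8 holds the diazo group through N3, with N1 at the outer end. The products are the ketene `CC[CH2:7][CH:8]=[C:9]=O` and dinitrogen `N#N`.

Reading the two sides against each other: C8-N3 breaks, which releases N3 and N1 as dinitrogen. C7-C9 breaks and C7-C8 forms, so the propyl group moves from the carbonyl carbon to its neighbour. C9-C8 rises to a double bond, which leaves C9 as the middle carbon of the ketene, and N1-N3 rises to a triple bond.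

Questions to carry along the path. Does the nitrogen leave while the propyl group shifts, or do these events come one after the other? Where in the stretch of bond changes does the transition state lie? How high is the barrier?

Two conventions to fix. On bond orders: the bond orders are of Wiberg's kind, in the IAO basis. On energies: unless something else is named, an energy here is an electronic energy at B3LYP-D3(BJ)/def2-SVP in the gas phase, and a barrier is counted from the minimum at the reactant end of the path.

Near the start of the stretch the things to look at are the contact of C8 with nitrogen and the distance from C7 across to C8: at 3% of the stretch of the path in which the bonds change the electronic energy at B3LYP-D3(BJ)/def2-SVP in the gas phase is 20.1 kcal/mol above the minimum at the reactant end of the path, with C7-C8 at 2.53 Å (bond order 0.01), C7-C9 at 1.54 Å (0.95), C8-N3 at 1.53 Å (1.10).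

Next thing to check is the sequence. For the nitrogen and the migrating carbon, along the path C7-C8 lags behind C8-N3. For the old bond of the propyl group, along the path C8-N3 changes before C7-C9. In numbers, C8-N3 is half changed at 17% of the stretch of the path in which the bonds change.

Then the position of the saddle point: the transition state comes at 38% of that stretch. By the calculation's own measure, judged by how far the bond changes have come, the transition state is early.

Beyond the saddle point the place to look is the triangle of C7, C8 and C9, and how the nitrogen stands to C8: at 51% of the stretch of the path in which the bonds change the electronic energy at B3LYP-D3(BJ)/def2-SVP in the gas phase is 42.5 kcal/mol above the minimum at the reactant end of the path, with C7-C8 at 2.09 Å (bond order 0.32), C7-C9 at 1.67 Å (0.66), C8-N3 at 2.40 Å (0.09).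

Is there a resting place anywhere between the departure of nitrogen and the shift? In the calculation, the path has a single stage.

That leaves the height. The path's own top corresponds to a barrier of 44.1 kcal/mol in electronic energy above the minimum at the reactant end of the path at B3LYP-D3(BJ)/def2-SVP in the gas phase. Single points on the same geometries yield a barrier of 33.8 kcal/mol in electronic energy above the minimum at the reactant end of the path at ωB97M-V/def2-TZVP//B3LYP-D3(BJ)/def2-SVP in the gas phase.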